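`COC(=O)O[C:4]1=[CH:3][C@@H:7]([B:9](C)C)[CH:5]=[CH:8]1`

C7 is the one ring carbon drawn with four single bonds: it bears a hydrogen and the dimethylboryl group, whose boron is B9. Its neighbours in the five-membered ring are C3 and C5. Each of these carries one hydrogen and stands in a ring double bond, C3 to C4 and C5 to C8. C4 bears the oxygen of the methyl carbonate group, and C8 bears a hydrogen.

Drawn with its labels, the step is `COC(=O)O[C:4]1=[CH:3][C@@H:7]([B:9](C)C)[CH:5]=[CH:8]1>>COC(=O)O[C:4]1=[CH:8][C@H:5]([B:9](C)C)[CH:7]=[CH:3]1`. Boron ends on C5: B9-C5 forms and B9-C7 breaks. In the drawn ring, C7-C3 rises to a double bond and C8-C4 rises to a double bond. C5-C8 drops to a single bond and C4-C3 drops to a single bond.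

The step drawn here, read from left to right, is a [1,5]-sigmatropic shift of a boryl group around a cyclopentadiene ring. The two sides of this step are mirror images of one molecule, which a drawing without stereo marks does not show: the step is degenerate.

How high is the barrier for boron to pass from C7 to C5? The saddle point and the minima on both sides were optimised at B3LYP-D3(BJ)/def2-SVP in the gas phase, and each other level here is a single point on those geometries. The level is B3LYP-D3(BJ)/def2-SVP in the gas phase and the energies are given in electronic energy, unless something else is named; a barrier is counted from the reactant at its lowest located minimum. For the geometry's own level, the calculation finds a 6.1 kcal/mol barrier in electronic energy above the reactant at its lowest located minimum at B3LYP-D3(BJ)/def2-SVP in the gas phase.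

What does a change of basis set give, with the functional kept? That single point yields a 6.2 kcal/mol barrier in electronic energy above the reactant at its lowest located minimum at B3LYP-D3(BJ)/6-31G(d)//B3LYP-D3(BJ)/def2-SVP in the gas phase.

What comes from another functional with another basis set? This single point brings a 4.9 kcal/mol barrier in electronic energy above the reactant at its lowest located minimum at M06-2X/def2-TZVP//B3LYP-D3(BJ)/def2-SVP in the gas phase.

What separates the two sides of the step in energy? For the geometry's own level, the calculation has a 0.0 kcal/mol reaction energy in electronic energy between the separate, relaxed molecules of the two sides at B3LYP-D3(BJ)/def2-SVP in the gas phase. The single point with the other basis set gives a 0.0 kcal/mol reaction energy in electronic energy between the separate, relaxed molecules of the two sides at B3LYP-D3(BJ)/6-31G(d)//B3LYP-D3(BJ)/def2-SVP in the gas phase. The third level brings a 0.0 kcal/mol reaction energy in electronic energy between the separate, relaxed molecules of the two sides at M06-2X/def2-TZVP//B3LYP-D3(BJ)/def2-SVP in the gas phase.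

How far does each single point stand from the barrier at the geometry's own level? Take the change of basis set, and then the change of functional and basis set. Going from B3LYP-D3(BJ)/def2-SVP to B3LYP-D3(BJ)/6-31G(d)//B3LYP-D3(BJ)/def2-SVP, in electronic energy in the gas phase, moves the barrier, counted from the reactant at its lowest located minimum, by 0.1 kcal/mol, which counts as about the same. For the second single point, going from B3LYP-D3(BJ)/def2-SVP to M06-2X/def2-TZVP//B3LYP-D3(BJ)/def2-SVP, in electronic energy in the gas phase, lowers the barrier, counted from the reactant at its lowest located minimum, by 1.2 kcal/mol.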